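Note to self, start with the drawing: `O=[CH:6][C:4]1([CH:1]=O)CO1>>O=[CH2:6].O=[C:1]=[C:4]1CO1` has two formyl groups on one carbon, C4, and C4 is also a member of a three-membered ring with a methylene carbon and an oxygen. The steps classed with this one are steps that start from one molecule, taken from two public data sets and computed anew; they share one pattern of bonds with it: a carbon-hydrogen bond forms, a carbon-carbon bond breaks, a carbon-hydrogen bond breaks and a carbon-carbon single bond becomes a double bond. In the steps of one class the same bonds change and the same ones share an atom; the members have at most 10 non-hydrogen atoms. The formyl carbons are C1 and C6, each with its oxygen and its hydrogen, and H1 is the hydrogen on C1. C4 carries no hydrogen of its own: its four bonds go to C1, C6 and its two ring neighbours. H1 passes from C1 to C6: the C1-H1 bond breaks and C6-H1 forms in the same step. C4-C6 breaks as well, and that takes the whole formyl unit off the ring carbon. C6 now bears two hydrogens and its oxygen, and it leaves as formaldehyde, `[CH2:6]=O`. C1-C4 rises to a double bond. The other product, `O=[C:1]=[C:4]1CO1`, is a ketene whose C4 end is the ring carbon. At the saddle point C1, C4, C6 and H1 form a ring of four atoms. The geometries come from B3LYP-D3(BJ)/def2-SVP; the barriers, electronic energies in the gas phase, count from the minimum at the reactant end of the path. This step's barrier reads 74.3 kcal/mol at M06-2X/def2-TZVP and 73.4 kcal/mol at ωB97M-V/def2-TZVP, a move by -0.9 kcal/mol. That move has a median of +0.2 kcal/mol in its class (309 steps computed alike) and runs from -1.6 kcal/mol to +1.3 kcal/mol in eight of ten: this step lies inside that span. In the median the class hardly moves, by +0.2 kcal/mol: what matters is the allowance; for a next step of this class computed alike, add the class's median to its barrier at M06-2X/def2-TZVP and allow 1.8 kcal/mol either way for the barrier at ωB97M-V/def2-TZVP: it held in eight of ten or more of these steps. Two distances for this step: 0.9 kcal/mol between its barriers at M06-2X/def2-TZVP and at ωB97M-V/def2-TZVP as they stand, 1.1 kcal/mol once the median is added (74.5 kcal/mol): the latter is within the allowance; here the barrier at M06-2X/def2-TZVP taken as it is lies nearer than the sum. This step belongs to the 309 steps counted.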